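In `Fc1ccccc1[C@H:9]1[CH:7]=[CH:1][CH2:6][N:8]=[N:5]1>>Fc1ccccc1/[CH:9]=[CH:7]/[CH:1]=[CH2:6].[N:8]#[N:5]`, C9 carries an ortho-fluorophenyl group and one hydrogen and is bonded to N5 and to the alkene carbon C7, while C6 at the other reacting site carries two hydrogens and is bonded to N8 and to the alkene carbon C1. The step drawn here, read from left to right, is a retro-Diels-Alder loss of dinitrogen from a 3,6-dihydropyridazine to a diene. The reactant is a six-membered ring of four carbons and two nitrogens, with a nitrogen-nitrogen double bond between N8 and N5 and a carbon-carbon double bond between C7 and C1. C9 is drawn as a stereocentre in this ring. The product side holds two molecules: an open-chain diene with the aryl group at its C9 end and a methylene group at its C6 end, and dinitrogen, made up of N8 and N5. C9-N5 breaks and C6-N8 breaks, so the ring opens. No bond joins two atoms that were unconnected in the reactant. C9-C7 rises to a double bond, drawn trans, and C1-C6 rises to a double bond. C7-C1 drops to a single bond. N8-N5 rises to a triple bond. C9 is no stereocentre in the diene. One set of geometries, optimised at B3LYP-D3(BJ)/def2-SVP, serves both levels; the comparison is of electronic energies in the gas phase; by reaction energy is meant the difference between the separate, relaxed molecules of the two sides. For this step the calculation gives a reaction energy of -37.4 kcal/mol at B3LYP-D3(BJ)/def2-SVP and of -43.3 kcal/mol at B3LYP-D3(BJ)/def2-TZVP, a shift of -5.9 kcal/mol. Among the 345 steps counted for this class, the same change of level shifts the reaction energy by -6.1 kcal/mol in the median, by -6.6 kcal/mol to -5.5 kcal/mol in eight of ten; this step is among those counted and lies inside that span. For a further step of this class, take 6.1 kcal/mol off the value at B3LYP-D3(BJ)/def2-SVP, and the result estimates that step's reaction energy at B3LYP-D3(BJ)/def2-TZVP, allowing 0.6 kcal/mol (how far that span reaches from its median); the margin tells how well the one level can stand in for the other in this class, not how accurate either is. This step by the rule: -37.4 kcal/mol less 6.1 kcal/mol comes to -43.5 kcal/mol, against -43.3 kcal/mol at B3LYP-D3(BJ)/def2-TZVP; the two values lie 0.2 kcal/mol apart, inside the margin.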